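Faced with `[C@H]1([OH:5])C[C@@H]2[C@@H]3CO[C@]1([C@H]2C(=O)O[C@@H]3OC)C.n1(C)cc[n+:1]([C:6](C)=O)c1.[O-:3][C:7](=O)C>>[C@@]12([C@@H]([O:5][C:6](C)=O)C[C@H]3[C@@H]2C(O[C@H](OC)[C@H]3CO1)=O)C.[OH:3][C:7](=O)C.n1(C)c[n:1]cc1` the forecaster reasoned that the acetyl methylimidazolium should be a very strong acylating agent since its leaving group would be neutral and excellent. As drawn, the step is an acyl transfer from an acyl imidazolium ion to an alcohol, with a carboxylate taking the proton. The forecaster saw the drawings, the bonds that change, the method and what was asked, but no number. As drawn, O5 carries H5 in the substrate, C6 is the acetyl carbon bonded to N1, and O3 is an oxygen of the acetate. In the products O5 carries the acetyl group and the former H5 sits on O3. O5-C6 and H5-O3 form, and C6-N1 and O5-H5 break.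

In the gas phase the reactants should lie as a tightly bound ion pair, and that pair should gain from charge stabilisation. Reaching the transition state would require some reorganisation of this pair. The forecaster reasoned that the hydroxyl group would add a further cost on its ring carbon next to a quaternary centre bearing a methyl group. The forecaster argued against these costs that acetate would be strongly basic in the gas phase and would pull on the proton as O5 attacked. The forecaster expected the charges to neutralise as well. From this balance the forecaster inferred a figure for the barrier.

The forecaster reasoned that O5-C6 should be long at the saddle point since the electrophile would be so reactive. The proton should have begun to shift since acetate would be a strong base in the gas phase and the hydroxyl group should grow much more acidic as O5 donated into C6. The forecaster expected H5 to remain nearer O5 than O3 with O5-H5 stretched.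

A neural network potential named OrbMol v2 produced energies and coordinates. The potential mimics ωB97M-V with def2-TZVPD. A small network taught on like steps at the potential's target DFT level adjusted the electronic energies and left the geometries unchanged. The measure is gas-phase electronic energy, from the minimum at the start of the path; at the start of the path the molecules form one complex. The step as drawn comes with a reaction energy of -8.1 kcal/mol, between the minima at either end, where the products stay together as one complex. For the height of the step the computation yields a barrier of 15.4 kcal/mol, and the blind forecast of 11.0 kcal/mol for the barrier came out 4.4 kcal/mol too low. Just one starting conformer and arrangement of the partners was followed.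

The geometry comes next. The Wiberg bond orders come from GFN2-xTB. On the acetate side the saddle point shows a bond order of 0.57 for H5-O3 at the saddle and H5-O3 at 1.11 Å at the transition state. The bond to the leaving nitrogen is given as C6-N1 at 1.45 Å at the reactant end. Beside it stand a bond order of 0.82 for C6-N1 at the transition state and C6-N1 at 1.51 Å at the saddle.

For the forming bond the computation shows O5-C6 at 1.37 Å at the end of the path. Set beside that are a bond order of 0.37 for O5-C6 at the saddle and O5-C6 at 1.92 Å in the transition structure. The forecast of 1.80 Å for O5-C6 lay 0.12 Å too short.

The breaking bond of the hydroxyl group appears as O5-H5 at 1.00 Å at the path's start. The saddle point shows a bond order of 0.26 for O5-H5 at the saddle point and O5-H5 at 1.34 Å in the transition structure. The guess of 1.12 Å for O5-H5 lay 0.22 Å too short. The expectation that H5 would remain nearer O5 than O3 at the saddle did not hold. Zero-point energy is missing from the electronic energies, while a hydrogen moves in this step. At the end of this path the imidazole has left the carbon; a shallow tetrahedral adduct on the way is not ruled out at the reference level.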